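`C=C/[CH:4]=[N+:8](/C)[O-:1].C[N:2]=[CH2:3]`

Which bonds change in this step, and what barrier does the calculation give for it? A vinyl group and a hydrogen sit on C4, a methyl group sits on N8, another methyl group sits on N2, and C3 is a methylene end, as the reaction shows: `C=C/[CH:4]=[N+:8](/C)[O-:1].C[N:2]=[CH2:3]>>C=C[C@H:4]1[N:8](C)[O:1][CH2:3][N:2]1C`. The step drawn here, read from left to right, is a 1,3-dipolar cycloaddition of a nitrone to an imine. The nitrone carries a positive formal charge on N8 and a negative one on O1, and C4-N8 is its double bond; the imine has its double bond at N2-C3. C4-N2 forms between the nitrone carbon and the imine nitrogen, and O1-C3 forms between the oxygen and the methylene carbon. C4-N8 drops to a single bond, and N2-C3 drops to a single bond. The product `C=C[C@@H:4]1[N:2](C)[CH2:3][O:1][N:8]1C` has no formal charges; it is a five-membered ring running C4, N8, O1, C3, N2, and C4 is a stereocentre as drawn. The geometries are those optimised in the gas phase, and a solvent model enters by single-point energies on them; the barriers told here are electronic energies, all at B3LYP-D3(BJ)/def2-SVP; each barrier stands above the separated molecules. For this step a barrier of 12.0 kcal/mol in the gas phase stands beside one of 13.5 kcal/mol in a conductor-like polarizable continuum model of toluene, a shift of +1.5 kcal/mol with the change of medium. Taking the 63 counted steps of the class together, the median shift of the barrier is +1.9 kcal/mol; eight of ten lie between +1.2 kcal/mol and +2.5 kcal/mol; this step, itself counted, lies within that span. When a further step of the class is taken up, the estimate of the barrier in the conductor-like model of toluene is the value in the gas phase plus 1.9 kcal/mol; the margin that goes with the estimate is 0.7 kcal/mol (so far does the span reach from its median); no error of a continuum model is in that margin, only the spread of the shift. Worked through for this step, 12.0 kcal/mol plus 1.9 kcal/mol equals 13.9 kcal/mol, while the conductor-like model of toluene gives 13.5 kcal/mol, a distance of 0.4 kcal/mol, inside the margin; had nothing been added, 1.5 kcal/mol would lie between the two.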